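`CC(=O)OC[C:6]1=[N:8][C@H:2](C)[CH2:7]1>>CC(=O)OC[C:6](/[N:8]=[CH:2]/C)=[CH2:7]`

`C[C@@H:2]1[CH2:7][C:6](c2c(F)c(F)c(F)c(F)c2F)=[N:8]1>>C/[CH:2]=[N:8]/[C:6](c1c(F)c(F)c(F)c(F)c1F)=[CH2:7]`

Each of the two reactions drawn here, read from left to right, is a four-electron ring opening of a 1-azetine.

Both reactions start from the same core: a four-membered ring of C2, C7, C6 and N8, with a double bond between C6 and N8. C2 carries a methyl group and one hydrogen and is a stereocentre, and C7 is a ring methylene. In both reactions one ring bond breaks, C7-C2, and the ring opens. No new bond forms between atoms that were apart. As drawn, C7-C6 rises to a double bond, N8-C2 rises to a double bond, and C6-N8 drops to a single bond.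

The one thing changed is the group on C6. In the acetoxymethyl member it is a methylene that carries an acetate ester through oxygen. In the pentafluorophenyl member it is a benzene ring with fluorine on its five free positions, bonded to C6 through a ring carbon. The group's atom of attachment is bonded directly to C6, a ring atom at neither end of the breaking bond and directly bonded to C7, which is at one end of it. C6 loses no neighbour and gains none.

The products are open chains, with C7, C6, N8 and C2 in a row, a terminal methylene at C7 and an imine carbon at C2 that keeps its methyl group and hydrogen. C2 is no longer a stereocentre, and the drawing puts C6 and that methyl group on opposite sides of the new double bond.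

Gaps of 1.0 kcal/mol or less are left uncalled; the two barriers have one kind of zero: the reactant at its lowest located minimum; each structure is the one optimised in the gas phase, and the solvent model is laid on it by a single point; the numbers compared are electronic energies at B3LYP-D3(BJ)/def2-SVP.

In the gas phase the calculation gives 31.6 kcal/mol for the acetoxymethyl member and 32.6 kcal/mol for the pentafluorophenyl member; the gap, 1.0 kcal/mol, is too close to call.

The acetoxymethyl member comes to a barrier of 31.7 kcal/mol in a conductor-like polarizable continuum model of acetonitrile, the pentafluorophenyl member to one of 32.8 kcal/mol, a gap of 1.1 kcal/mol with the acetoxymethyl member as the lower.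

The acetoxymethyl member's barrier moves by +0.1 kcal/mol from the gas phase to the conductor-like model of acetonitrile, the pentafluorophenyl member's by +0.2 kcal/mol; the pentafluorophenyl member's barrier less the acetoxymethyl member's makes a gap of +1.0 kcal/mol before the change and of +1.1 kcal/mol after, a move of 0.1 kcal/mol.

With 399 pairs of 336 reactions of this class counted, a barrier's move has a median size of 0.4 kcal/mol, a gap's move one of 0.4 kcal/mol, and eight of ten gaps move by no more than 0.9 kcal/mol; the order that is called in the gas phase, in 266 pairs, stands in the conductor-like model of acetonitrile in 248, is turned round in none and is too close to call in 18; this pair is among those counted.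

With a further pair of the class in view, take the gap in the gas phase as the estimate of the gap in the conductor-like model of acetonitrile, usually to within 0.9 kcal/mol; the barriers themselves move no further in this class: 0.4 kcal/mol in the median against 0.4 kcal/mol; these numbers leave aside how near the continuum model comes to the truth.

For this pair the gap's move is 0.1 kcal/mol: within the 0.9 kcal/mol of eight in ten; and an order that cannot be called in the gas phase is called in the conductor-like model of acetonitrile: the lower barrier is the acetoxymethyl member's.

How often such an estimate holds was counted on some computed cases of the class; for further cases it may hold less often.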